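`[N-:3]=[N+:8]=[O:1].C=CCOC(=O)[CH:6]=[CH2:2]`

C6 of the alkene carries the ester group and one hydrogen, and its partner C2 is a plain methylene end, as the drawing shows: `[N-:3]=[N+:8]=[O:1].C=CCOC(=O)[CH:6]=[CH2:2]>>C=CCOC(=O)[C@H:6]1[N:3]=[N:8][O:1][CH2:2]1`. As drawn, from left to right, this step is a 1,3-dipolar cycloaddition of nitrous oxide to an alkene.

The left side holds two molecules. `[N-:3]=[N+:8]=[O:1]` is nitrous oxide, a chain of three atoms: N8 in the middle bears the positive formal charge, N3 at one end bears the negative one, and O1 stands at the other end. `C=CCOC(=O)[CH:6]=[CH2:2]` is allyl acrylate: the acrylate part holds the reacting double bond C2-C6 next to the carbonyl carbon, and the ester oxygen carries the allyl group, with its own double bond away from C2 and C6.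

The right side holds one molecule, `C=CCOC(=O)[C@@H:6]1[CH2:2][O:1][N:8]=[N:3]1`, a five-membered ring of two carbons, two nitrogens and one oxygen, with no formal charges. Two bonds are new, O1-C2 and N3-C6, and they tie the ends of the chain to the ends of the alkene. C2-C6 drops to a single bond, and O1-N8 drops to a single bond. No atom leaves either molecule, and no bond is lost outright. C6 is a stereocentre in the product, drawn with one defined configuration.

Reaction energies are differences between the separate, relaxed molecules of the two sides; both levels are run on one set of geometries, from B3LYP-D3(BJ)/def2-SVP; all energies are electronic energies in the gas phase. This step's reaction energy is -4.6 kcal/mol at B3LYP-D3(BJ)/def2-SVP and -8.4 kcal/mol at ωB97M-V/def2-TZVP: the reaction energy shifts by -3.8 kcal/mol. Within the class, over 152 counted steps, the shift has a median of -5.0 kcal/mol, eight of ten from -6.2 kcal/mol to -3.9 kcal/mol; this step is among those counted and lies over that span. Given a further step of the class, the estimate of the reaction energy at ωB97M-V/def2-TZVP is the value at B3LYP-D3(BJ)/def2-SVP less 5.0 kcal/mol, give or take 1.2 kcal/mol, as far as that span reaches from the median; such a margin covers the move from one level to the other and says nothing of the error left at the second. Applied to this step, the rule turns -4.6 kcal/mol into -9.6 kcal/mol (less 5.0 kcal/mol); the value computed at ωB97M-V/def2-TZVP is -8.4 kcal/mol, a gap of 1.2 kcal/mol, inside the margin; a step beyond the span's end nearer the median can still lie inside the margin, which is the span's longer side.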